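What does the one new carbon-carbon bond on our board cost? We write the step out: `c1(N(C[CH:4]=[CH2:2])C(=O)c2sc(nc2C)NC(OC(C)(C)C)=O)[c:6]c([nH]c1C)C>>[nH]1c(C)c2[c:6](c1C)[C@@H:4]([CH2:2])CN2C(c1sc(NC(OC(C)(C)C)=O)nc1C)=O`. The change drawn is an attack of an aryl radical on an allyl group that makes a five-membered ring.

Now we read the drawing. C6 is the pyrrole ring carbon that carries the unpaired electron. Its ring neighbours are a carbon bearing a methyl group and the carbon bearing the amide nitrogen. That nitrogen also bears the allyl group, whose inner alkene carbon is C4 and whose terminal carbon is C2. Its third substituent is the acyl group of the thiazole. C4-C6 forms. C2-C4 becomes a single bond, and in the drawn product the unpaired electron sits on C2, a methylene carbon outside the new ring. That new ring counts five atoms, the amide nitrogen among them.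

So we have two questions about geometry. How close do C4 and C6 stand at the transition state? And how does the alkene bond look there? For the alkene we read C2-C4 at 1.32 Å at the start of the path. The transition state shows C4-C6 at 2.25 Å at the saddle, beside C2-C4 at 1.35 Å at the saddle point. Next to these we set C4-C6 at 1.51 Å at the end of the path, beside C2-C4 of length 1.48 Å in the path's last minimum.

How high is the climb, and where does the step come to rest? For energies we note that gas-phase electronic energy is meant, measured from the starting minimum. Both energies and geometries stem from OrbMol v2, a neural network potential. The step faces a barrier that comes to 4.9 kcal/mol. It comes with a reaction energy of -32.5 kcal/mol from start to end of the path. The path was followed from a single starting conformer. The potential aims to copy ωB97M-V with def2-TZVPD.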